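`[H]/N=C\[CH:2]([O:8][CH2:4]C)[NH:9]C`

Which groups sit at the reacting atoms? C2 is a carbon with one hydrogen, joined to an imine carbon, to O8 and to N9, in the reaction `[H]/N=C\[CH:2]([O:8][CH2:4]C)[NH:9]C>>[H]/N=C\[CH:2]=[O:8].C[NH:9][CH2:4]C`. Sorted by what happens to the bonds, this step stands with steps that start from one molecule, from two public data sets, recomputed alike, in which likewise a carbon-nitrogen bond forms, a carbon-nitrogen bond breaks, a carbon-oxygen bond breaks and a carbon-oxygen single bond becomes a double bond. Of a structure only the changing bonds, and which of them have an atom in common, decide on membership; 10 non-hydrogen atoms is the largest member's size.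

What does the starting molecule carry beyond C2? It is the open chain `[H]/N=C\[CH:2]([NH:9]C)[O:8][CH2:4]C`. O8 bears an ethyl group through its methylene end, C4, which carries two hydrogens and a methyl group. N9 bears a methyl group and one hydrogen. Next to C2 stands a carbon-nitrogen double bond, with one hydrogen on its carbon and one on its nitrogen.

Which bonds change, and between which atoms? The C4-O8 bond breaks and the N9-C2 bond breaks. C4-N9 is the new bond, and C2-O8 rises to a double bond. At the saddle point C2, O8, C4 and N9 form a ring of four atoms.

What comes out? Two molecules do: `[H]/N=C\[CH:2]=[O:8]`, in which C2 bears its hydrogen and a double bond to O8, and `C[CH2:4][NH:9]C`, in which N9 now bears the ethyl group through C4.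

Gas phase, electronic energies, barriers from the minimum at the reactant end of the path; the geometries come from B3LYP-D3(BJ)/def2-SVP. At M06-2X/def2-TZVP this step's barrier is 75.9 kcal/mol, at ωB97M-V/def2-TZVP 72.6 kcal/mol: a move by -3.3 kcal/mol. That move has a median of -2.5 kcal/mol in its class (128 steps computed alike) and runs from -3.8 kcal/mol to -1.5 kcal/mol in eight of ten: this step lies inside that span. The barrier at ωB97M-V/def2-TZVP of a next step computed alike is estimated by its barrier at M06-2X/def2-TZVP with the class's median added, give or take 1.3 kcal/mol: the sum lay that near in eight of ten or more of the steps counted. Left as it stands, this step's 75.9 kcal/mol at M06-2X/def2-TZVP lies 3.3 kcal/mol from its barrier at ωB97M-V/def2-TZVP; adding the median gives 73.4 kcal/mol and leaves 0.8 kcal/mol: within the allowance. This step is itself among the 128 steps counted.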